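`C/[C:6](N)=[CH:5]/C[CH:9]=O`

A: Four atoms carry the whole change: C6, C5, C9 and H9. At the saddle point they close into a ring of four reacting atoms.

B: Give me the structures, then the bonds.

A: The reactant is `C/[C:6](N)=[CH:5]/C[CH:9]=O`, the product `C[CH:6](N)[CH:5]1C[C:9]1=O`. C9 is the aldehyde carbon and H9 its hydrogen. C6 bears the methyl and the amino group and is drawn with a double bond to C5. One methylene group links C5 to C9.

B: What happens to H9?

A: C9-H9 breaks and C6-H9 forms. In the same step C9-C5 forms as a new bond, and C6-C5 drops to a single bond.

B: C5, the methylene carbon and C9 are then joined all round, so the product holds a three-membered ring with the carbonyl group still on C9. Where were the geometries found?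

A: The saddle point and the minima on both sides were optimised at B3LYP-D3(BJ)/def2-SVP in the gas phase. Every other level is a single point on those structures.

B: Then what is open is this: how high is the barrier at the geometry's own level, and what do the other levels give for it? By how much does each differ from the first? State the convention before any number.

A: Here energies are given in electronic energy at B3LYP-D3(BJ)/def2-SVP in the gas phase, unless something else is named, and a barrier is counted from the minimum at the reactant end of the path.

B: Now the barriers.

A: For the hydrogen transfer with ring closure, keeping the structures of the saddle point and of the minima on both sides as B3LYP-D3(BJ)/def2-SVP gave them, the barrier in electronic energy above the minimum at the reactant end of the path in the gas phase is 68.9 kcal/mol at B3LYP-D3(BJ)/def2-SVP, 70.6 kcal/mol at M06-2X/def2-TZVP and 71.5 kcal/mol at ωB97M-V/def2-TZVP.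

B: And the product side, at the geometry's own level?

A: The step comes with a 24.6 kcal/mol reaction energy in electronic energy between the minima at the two ends of the path at B3LYP-D3(BJ)/def2-SVP in the gas phase. The next level yields a 22.2 kcal/mol reaction energy in electronic energy between the minima at the two ends of the path at M06-2X/def2-TZVP//B3LYP-D3(BJ)/def2-SVP in the gas phase. The third yields a 22.5 kcal/mol reaction energy in electronic energy between the minima at the two ends of the path at ωB97M-V/def2-TZVP//B3LYP-D3(BJ)/def2-SVP in the gas phase.

B: Now the shifts of the barrier, in the same order of levels.

A: In electronic energy in the gas phase, the change from B3LYP-D3(BJ)/def2-SVP to M06-2X/def2-TZVP//B3LYP-D3(BJ)/def2-SVP raises the barrier, counted from the minimum at the reactant end of the path, by 1.7 kcal/mol.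

B: And the third level?

A: In electronic energy in the gas phase, the change from B3LYP-D3(BJ)/def2-SVP to ωB97M-V/def2-TZVP//B3LYP-D3(BJ)/def2-SVP raises the barrier, counted from the minimum at the reactant end of the path, by 2.6 kcal/mol.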